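Which bonds have to be made and broken, atom label by atom label, in `C/[CH:4]=[N+:8](/C)[O-:1].N#C[C:6](C#N)=[CH2:9]>>C[C@@H:4]1[N:8](C)[O:1][CH2:9][C:6]1(C#N)C#N`? The step drawn here, read from left to right, is a 1,3-dipolar cycloaddition of a nitrone to an alkene. Two bonds form: C4-C6 and O1-C9. And what becomes of the bonds already there? No bond breaks outright here: C4-N8 drops to a single bond, and C6-C9 drops to a single bond.

Now take the two molecules in turn, and start with the nitrone. C4 carries one hydrogen and a methyl group, and it is doubly bonded to N8. N8 carries the second methyl group and O1. As drawn, N8 has a formal positive charge and O1 a formal negative charge. You can read O1, N8 and C4 as a chain of three atoms, with the oxygen at one end and the carbon at the other. Those two ends are the atoms that take up the new bonds.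

What does the alkene bring? Its double bond joins C6 and C9. C9 is a methylene end with two hydrogens. C6 has no hydrogen at all, and both cyano groups stand on that one carbon. Which end meets which? Read it from the labels: the nitrone's carbon C4 meets the carbon with the cyano groups, C6, and the nitrone's oxygen O1 meets the methylene carbon C9.

What is new on the right? A five-membered ring closes through C4, N8, O1, C9 and C6, and the formal charges are gone. C4 is now a stereocentre, drawn with one configuration, C6 has four carbon neighbours, and C9 bears oxygen.

Both barriers are electronic energies in the gas phase, counted from the complex of the two partners, on geometries from B3LYP-D3(BJ)/def2-SVP. Counted from the separated molecules this step's barrier at B3LYP-D3(BJ)/def2-SVP is negative, -4.5 kcal/mol: the two first bind to a complex 13.3 kcal/mol below them, and the saddle point still lies below where they started; so the barriers here count from that complex. The depth of the complex is no sharp number here: in a double-zeta basis close partners borrow each other's basis functions, and that lowers both the complex and the transition state by a few kcal/mol against the separated molecules. At B3LYP-D3(BJ)/def2-SVP this step's barrier is 8.8 kcal/mol, at B3LYP-D3(BJ)/def2-TZVP 11.3 kcal/mol: a move by +2.5 kcal/mol. Among the 386 steps of its class computed alike the median move is +2.5 kcal/mol; between +1.7 kcal/mol and +3.1 kcal/mol lie eight of ten: this step lies inside that span. For a next step of this class computed alike: add the class's median to the barrier at B3LYP-D3(BJ)/def2-SVP and allow for 0.8 kcal/mol: in eight of ten or more of these steps the sum lay that near the barrier at B3LYP-D3(BJ)/def2-TZVP. On this step itself 8.8 kcal/mol with the median added gives 11.3 kcal/mol, 0.0 kcal/mol from the 11.3 kcal/mol at B3LYP-D3(BJ)/def2-TZVP: within that allowance; taken as it is, the barrier at B3LYP-D3(BJ)/def2-SVP misses that at B3LYP-D3(BJ)/def2-TZVP by 2.5 kcal/mol; this step is itself among the 386 steps counted.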